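`Br[C:1]#[N+:4][O-:7].FC(F)(F)[N:5]=[CH2:9]>>FC(F)(F)[N:5]1[C:1](Br)=[N:4][O:7][CH2:9]1`

`[CH:1]#[N+:4][O-:7].FC(F)(F)[N:5]=[CH2:9]>>FC(F)(F)[N:5]1[CH:1]=[N:4][O:7][CH2:9]1`

The two reactions drawn here belong to one class: read from left to right, each is a 1,3-dipolar cycloaddition of a nitrile oxide to an imine.

One atom tells the two drawings apart: the bromo member has a bromine atom on C1 of the nitrile oxide, and the hydrogen member has a hydrogen atom on that same carbon. Everything else is shared. In each nitrile oxide, C1 is triple-bonded to N4 and N4 is singly bonded to O7, with a formal plus charge on N4 and a formal minus charge on O7. The partner in both members is the same imine: a methylene carbon, C9, double-bonded to N5, with a trifluoromethyl group on N5. In both members two new bonds form, C1-N5 and O7-C9, joining the ends of the nitrile oxide to the two atoms of the imine double bond. No bond breaks outright: N5-C9 drops to a single bond, and C1-N4 goes from triple to double. The changed group stands directly on C1, an atom that gains a bond. Each product is a neutral five-membered ring running N5, C1, N4, O7, C9, with a double bond between C1 and N4, and with bromine on C1 in the bromo member's product and hydrogen on C1 in the hydrogen member's.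

Gaps of 1.0 kcal/mol or less are left uncalled; the level and the medium stay the same throughout: B3LYP-D3(BJ)/def2-SVP, in the gas phase; no structure is optimised anew for the other kind of energy: geometries and harmonic frequencies are those of B3LYP-D3(BJ)/def2-SVP; either member's barrier starts from the separated molecules; the free energies are for 298.15 K, each molecule taken as an ideal gas at 1 atm; the free energy, unlike the electronic energy, counts that two separate molecules give up free motion to reach one saddle point.

In electronic energy the calculation gives 5.3 kcal/mol for the bromo member and 8.7 kcal/mol for the hydrogen member; between the two lies a gap of 3.4 kcal/mol, the bromo member being the lower.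

The bromo member's barrier stands at 18.1 kcal/mol and the hydrogen member's at 21.1 kcal/mol in free energy; between the two lies a gap of 3.0 kcal/mol, the bromo member being the lower.

From electronic energy to free energy the bromo member's barrier moves by +12.8 kcal/mol and the hydrogen member's by +12.4 kcal/mol; with its sign, as the hydrogen member's barrier less the bromo member's, the gap reads +3.4 kcal/mol and then +3.0 kcal/mol: a move of 0.4 kcal/mol.

Among 70 counted pairs that 61 reactions of the class form, 13.1 kcal/mol is the median size of a barrier's move and 0.8 kcal/mol that of a gap's; eight of ten gaps move by 1.5 kcal/mol or less; where the gap is called in electronic energy, in 59 pairs, the order holds in free energy in 46, turns in none and is too close to call in 13; this pair is one of those counted.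

If a further pair of this class is in question, carry the gap over from electronic energy to free energy unchanged and allow 1.5 kcal/mol, which covers eight cases of ten; against a gap's 0.8 kcal/mol, a barrier's own median move is 13.1 kcal/mol: twice as much or more; the 1.5 kcal/mol comes from the spread of the gaps' moves and holds nothing of the error of the harmonic treatment.

This pair's gap moves by 0.4 kcal/mol, within the 1.5 kcal/mol that eight of ten keep; the order of the two holds, with the bromo member the lower in electronic energy as in free energy.

How often such an estimate holds was counted on some computed cases of the class; for further cases it may hold less often.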